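Student: Which bonds have to break and which have to change in `O=[C:6]1[O:3][CH2:8][C@@H:7]1Oc1ccccc1>>O=[C:6]=[CH:7]Oc1ccccc1.[O:3]=[CH2:8]`?

Tutor: Two bonds have to break, C7-C8 and O3-C6, and both belong to the ring on the left. As drawn, from left to right, this step is a [2+2] cycloreversion of a beta-lactone to a ketene and a carbonyl compound. The reactant `O=[C:6]1[O:3][CH2:8][C@@H:7]1Oc1ccccc1` is a four-membered ring of three carbons and one oxygen, closed by an ester linkage. Within it, C6 is the carbonyl carbon with its second oxygen outside the ring, O3 is the ring oxygen, C8 is a methylene carbon, and C7 is a stereocentre that carries a phenoxy group and one hydrogen. Breaking O3-C6 opens the ester linkage, and breaking C7-C8 parts the ring into two separate molecules. No pair of atoms that stood apart on the left is joined on the right: each new double bond stands where the ring had a single bond. The ketene `O=[C:6]=[CH:7]Oc1ccccc1` holds C6 and C7, and C7-C6 rises to a double bond, which gives two cumulated double bonds running from the outer oxygen through C6 to C7. As drawn, C7 is a stereocentre no longer. The carbonyl compound `[CH2:8]=[O:3]`, formaldehyde, holds C8 and O3, and C8-O3 rises to a double bond.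

Both reaction energies are differences between the separate, relaxed molecules of the two sides, product side less reactant side; everything here is at B3LYP-D3(BJ)/def2-SVP in the gas phase, the geometries and harmonic frequencies too; the class is one in which one molecule becomes two. For this step the calculation gives a reaction energy of 44.9 kcal/mol in electronic energy and of 39.0 kcal/mol with zero-point energy: its correction is -5.9 kcal/mol. Every vibration keeps some energy even at absolute zero, its zero-point energy; one molecule ends as two, so some vibrations have turned into free motion, and the product side holds less zero-point energy. Over 8,144 computed steps of every class in which one molecule becomes two (up to 24 non-hydrogen atoms), the median of the corrections is -3.8 kcal/mol and four in five fall between -5.0 kcal/mol and -2.4 kcal/mol; for a step whose class is not counted, that gives: electronic reaction energy less 3.8 kcal/mol, margin 1.4 kcal/mol. In this one class 167 steps are counted: median correction -5.1 kcal/mol, four fifths of them between -5.8 kcal/mol and -4.6 kcal/mol; this step's own correction lies under that range. For a further step of the class: take 5.1 kcal/mol off its electronic reaction energy to obtain the one with zero-point energy; margin 0.7 kcal/mol, that range's farthest reach from its median; the margins told here describe the correction's spread, not the reaction energy's accuracy. On this step, by the count of molecules alone, 44.9 kcal/mol less 3.8 kcal/mol gives 41.1 kcal/mol, 2.1 kcal/mol from the computed 39.0 kcal/mol: outside the count's margin of 1.4 kcal/mol. The class's rule on this step: 44.9 kcal/mol less 5.1 kcal/mol gives 39.8 kcal/mol, 0.8 kcal/mol from the computed 39.0 kcal/mol, outside the class's margin of 0.7 kcal/mol; of the two the class's rule lands nearer.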